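All the forecaster could see was a drawing, the list of bonds that change, the level and the medium. It had no energy, no distance and no charge from the calculation. The step as drawn is `C[N:8](C)[CH2:7]/[N:6]=[CH:2]\O>>C[N:8](C)[C@H:2](O)[N:6]=[CH2:7]`.

On the left, N8 carries two methyl groups and is joined to the methylene carbon C7. C7 is joined to N6, and N6 is double-bonded to C2, which bears the hydroxyl group. On the right, N8 sits on C2 beside that hydroxyl group, and N6 is double-bonded to C7. So N8-C2 forms and C7-N8 breaks, while C2-N6 drops to a single bond and C7-N6 rises to a double bond. At the transition state the reacting atoms N8, C7, N6 and C2 form a ring of four atoms.

The forecaster pictured this as a shift of the dimethylamino group along a three-atom frame. The forecaster thought the four-atom arrangement would be costly because N8 would have to share its lone pair between two carbons and the double bond would be partly broken at the saddle. The forecaster reasoned that the dimethylamino group and the hydroxyl group on C2 would ease the shift somewhat. It thought that the absence of solvent would limit that help. The forecaster concluded with a figure for the barrier.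

The forecaster judged reactant and product to be of similar stability. It inferred that the transition state should sit near the midpoint of the path. The forecaster expected N8-C2 and C7-N8 to be stretched to about the same length at that point. It reasoned that C2 would be the better acceptor, so N8-C2 should be slightly the longer of the two.

Now to the calculation. The saddle point has a single imaginary frequency of 468i cm-1, and the path runs in one stage. Energies are given in electronic energy at ωB97M-V/def2-TZVP//B3LYP-D3(BJ)/def2-SVP in the gas phase, unless something else is named, and a barrier is counted from the minimum at the reactant end of the path. For this shift the calculation gives a barrier in electronic energy above the minimum at the reactant end of the path at ωB97M-V/def2-TZVP//B3LYP-D3(BJ)/def2-SVP in the gas phase that comes to 57.6 kcal/mol. The blind forecast of 38.0 kcal/mol for the barrier in electronic energy above the minimum at the reactant end of the path at ωB97M-V/def2-TZVP//B3LYP-D3(BJ)/def2-SVP in the gas phase was 19.6 kcal/mol too low. Across the whole step comes a reaction energy in electronic energy between the minima at the two ends of the path at ωB97M-V/def2-TZVP//B3LYP-D3(BJ)/def2-SVP in the gas phase that comes to 7.0 kcal/mol. At this level the step is more uphill than the forecast of similar stability implied.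

Next, the two bonds that carry the shift. The finished bond in the product structure shows an N8-C2 distance of 1.44 Å at the product end of the path. The optimised saddle has an N8-C2 distance of 1.64 Å at the transition state. The forecast of 2.08 Å for N8-C2 was 0.44 Å too long. The bond that goes begins with a C7-N8 distance of 1.45 Å at the reactant end of the path. The saddle structure has a C7-N8 distance of 1.80 Å at the transition state. As to this second distance, the forecast of 1.98 Å for C7-N8 was 0.18 Å too long. Side by side, C7-N8 at the transition state, 1.80 Å, is longer than N8-C2, 1.64 Å. The forecast that N8-C2 would be the longer of the two does not hold.

By bond order is meant the Wiberg bond order in the IAO basis, by charge the IAO charge, at B3LYP-D3(BJ)/def2-SVP. The saddle carries N8-C2 with a bond order of 0.77 at the transition state and C7-N8 with a bond order of 0.61. At N6 stand C2-N6 with a bond order of 1.15 and C7-N6 with a bond order of 1.32. The nitrogen on the move runs from N8 with a charge of -0.23 e at the reactant end of the path to N8 with a charge of -0.12 e at the transition state. Its new partner runs from C2 with a charge of 0.21 e at the reactant end of the path to C2 with a charge of 0.30 e at the transition state.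

What of the motion at the saddle itself? Of the stretching of the two forming and breaking bonds in the imaginary mode, C7-N8 makes up 95%. Then there is the progress of each bond: N8-C2 stands at 77% of its change in bond order at the transition state, and C7-N8 stands at 40% of its change in bond order. N8-C2 is further along than C7-N8 at the transition state. The two forming and breaking bonds have made 58% of their change in bond order on average at the transition state. The blind forecast that the transition state would be central holds: the saddle point is central.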